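The bonds to be made and broken are read off the labelled atoms of `C=C/[CH:7]=[N+:2](/C)[O-:3].FC(F)[C:5](C(F)(F)F)=[O:6]>>C=C[C@@H:7]1[N:2](C)[O:3][C@@:5](C(F)F)(C(F)(F)F)[O:6]1`. As drawn, from left to right, this step is a 1,3-dipolar cycloaddition of a nitrone to a carbonyl group. On the left stands the nitrone, whose N2 carries a formal positive charge, a methyl group and O3, and is doubly bonded to C7. O3 carries the formal negative charge, and C7 bears one hydrogen and a vinyl group. Its partner is a ketone: the carbonyl carbon C5 carries a difluoromethyl group and a trifluoromethyl group and is doubly bonded to O6. Two bonds form, C7-O6 and O3-C5, and each of them joins an atom of the nitrone to an atom of the ketone. Neither reactant loses an atom to the other, and no pair of bonded atoms comes apart; what is gone on the product side is a double bond in two places. C7-N2 drops to a single bond, and O6-C5 drops to a single bond. On the right stands one neutral molecule without formal charges, built on a five-membered ring that runs C7, N2, O3, C5, O6. The ring holds two oxygen atoms, one nitrogen atom and two carbon atoms. C7 and C5 are both stereocentres in the product, each with four different substituents, and the drawing gives each a defined configuration. N2 has three single bonds, to C7, to O3 and to the methyl group.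

By reaction energy is meant the difference between the separate, relaxed molecules of the two sides; the comparison is of electronic energies in the gas phase; the geometries come from B3LYP-D3(BJ)/def2-SVP and stay the same at both levels. This step's reaction energy is -20.1 kcal/mol at B3LYP-D3(BJ)/def2-SVP and -25.9 kcal/mol at ωB97M-V/def2-TZVP; the shift is -5.8 kcal/mol. Within the class, over 36 counted steps, the shift has its median at -4.2 kcal/mol; -6.9 kcal/mol to -3.0 kcal/mol holds eight of ten; this step, one of those counted, lies inside that span. As to a further step of the class, the reaction energy at ωB97M-V/def2-TZVP is estimated as the one at B3LYP-D3(BJ)/def2-SVP less 4.2 kcal/mol, with a margin of 2.7 kcal/mol, as far as that span reaches from the median; the margin is on the shift between the two levels alone, not on how accurate either level is. Applied to this step, the rule turns -20.1 kcal/mol into -24.3 kcal/mol (less 4.2 kcal/mol); at ωB97M-V/def2-TZVP the calculation gives -25.9 kcal/mol, 1.6 kcal/mol away, inside the margin.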